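What can be read off the structures before any energy is known? In `C[Se@@:4](=[O:1])[CH2:7][CH2:5]C(=O)c1ccccc1` the selenium Se4 carries a methyl group, the oxygen O1 and the methylene carbon C7. C7 is joined to C5, and C5 bears H5 and stands next to the ketone carbonyl, which in turn carries a phenyl ring. The products are `C[Se:4][OH:1]` and `[CH2:7]=[CH:5]C(=O)c1ccccc1`. So H5-O1 forms, H5-C5 breaks, C7-Se4 breaks, Se4-O1 drops to a single bond, and C5-C7 rises to a double bond. In the transition state the ketone carbonyl is s-cis to the forming C5-C7 double bond.

What would one expect for the height of the climb? The forecaster reasoned that O1 serves as an internal base and that the electrons move around a ring in one motion. It reasoned that H5, next to the carbonyl, should be given up readily, and that the new double bond should already feel its conjugation with the aryl ketone at the saddle point. The forecaster concluded that the barrier should lie below that of an unactivated alkyl selenoxide. For the reaction energy, the forecaster argued that weak bonds at selenium would be traded for a strong bond from oxygen to hydrogen and a conjugated double bond, so the step was expected to release energy.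

Which convention applies to the numbers? Here energies are given in electronic energy at ωB97M-V/def2-TZVP//B3LYP-D3(BJ)/def2-SVP in the gas phase, unless something else is named, and a barrier is counted from the minimum at the reactant end of the path. For this saddle point the calculation finds a 15.8 kcal/mol barrier in electronic energy above the minimum at the reactant end of the path at ωB97M-V/def2-TZVP//B3LYP-D3(BJ)/def2-SVP in the gas phase. On the height: the blind forecast of 14.0 kcal/mol for the barrier in electronic energy above the minimum at the reactant end of the path at ωB97M-V/def2-TZVP//B3LYP-D3(BJ)/def2-SVP in the gas phase lies 1.8 kcal/mol under the calculated value and counts as a hit. Between the two ends of the path there is a reaction energy in electronic energy between the minima at the two ends of the path at ωB97M-V/def2-TZVP//B3LYP-D3(BJ)/def2-SVP in the gas phase that comes to 0.0 kcal/mol. The blind forecast of -7.0 kcal/mol for the reaction energy in electronic energy between the minima at the two ends of the path at ωB97M-V/def2-TZVP//B3LYP-D3(BJ)/def2-SVP in the gas phase lies 7.0 kcal/mol under the calculated value.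

What becomes of the same saddle point in other kinds of energy? Zero-point energy is the vibrational energy that a molecule keeps even in its lowest vibrational state. With it, going from electronic energy to electronic energy with zero-point energy at B3LYP-D3(BJ)/def2-SVP in the gas phase lowers the barrier, counted from the minimum at the reactant end of the path, by 3.0 kcal/mol. Next in line, going from electronic energy to enthalpy at B3LYP-D3(BJ)/def2-SVP in the gas phase lowers the barrier, counted from the minimum at the reactant end of the path, by 3.4 kcal/mol. The harmonic treatment yields a 13.8 kcal/mol barrier in free energy (harmonic, 1 atm) above the minimum at the reactant end of the path at ωB97M-V/def2-TZVP//B3LYP-D3(BJ)/def2-SVP in the gas phase. What do the low modes and the standard state change? With both settled, the result is a 13.4 kcal/mol barrier in free energy (low modes after Grimme, 1 M) above the minimum at the reactant end of the path at ωB97M-V/def2-TZVP//B3LYP-D3(BJ)/def2-SVP in the gas phase.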